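A student asks: which atoms of this molecule change their bonds when the ring closes, and what sits on them?

Let us read the groups off the drawing: `CC(=O)Oc1ccc(/[N:4]=[CH:1]/[C:5](C)=[N+:3]=[N-:2])cc1>>CC(=O)Oc1ccc(-[n:4]2[cH:1][c:5](C)[n:3][n:2]2)cc1`.

As drawn, from left to right, this step is a ring closure of an alpha-diazoimine to a 1,2,3-triazole.

On the left, the imine nitrogen N4 carries an aryl ring, and that ring has an acetate ester, joined through its oxygen, in the para position. N4 is double-bonded to C1, a carbon with one hydrogen. C1 is singly bonded to C5, the diazo carbon, which also carries a methyl group. The diazo unit runs from C5 through N3 to the terminal nitrogen N2, with a formal positive charge on N3 and a formal negative charge on N2. The reactant is an open chain with N4 and N2 at its two ends.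

On the right stands a neutral aryl triazole, whose five-membered ring holds three nitrogens and two carbons. The new bond is N4-N2, the one bond that forms, and it joins the two ends of the chain. No link between two atoms is gone, and no atom leaves the molecule. N4 now has three neighbours: the aryl carbon, C1 and N2. C1-C5 gains double-bond character. N4-C1, C5-N3 and N3-N2, each drawn double on the left, are ring bonds on the right. The product is drawn with no formal charges on N3 or N2.

Reaction energies are differences between the minima at the two ends of the path; one set of geometries, optimised at B3LYP-D3(BJ)/def2-SVP, serves both levels; the energies are electronic, in the gas phase.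

The reaction energy of this step is -23.0 kcal/mol at M06-2X/def2-TZVP, -25.3 kcal/mol at ωB97M-V/def2-TZVP: a shift of -2.3 kcal/mol.

Among the 38 steps counted for this class, the shift has its median at -2.5 kcal/mol; -2.6 kcal/mol to -2.3 kcal/mol holds eight of ten; this step, one of those counted, lies at the upper end of that span.

Given a further step of the class, take 2.5 kcal/mol off its reaction energy at M06-2X/def2-TZVP to estimate the one at ωB97M-V/def2-TZVP, give or take 0.2 kcal/mol, that span's farthest reach from its median; what the margin covers is the shift's spread among the counted steps, not the error of either level.

For this step the rule yields -23.0 kcal/mol less 2.5 kcal/mol, that is -25.5 kcal/mol, where ωB97M-V/def2-TZVP gives -25.3 kcal/mol; the two values lie 0.2 kcal/mol apart, inside the margin.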